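Bonds to make in `C[N-:7][N+:1]#[C:8]c1cccc(Cl)c1.CN(C)[C:2]#[N:3]>>CN(C)[c:2]1[n:7](C)[n:1][c:8](-c2cccc(Cl)c2)[n:3]1`: C8-N3 forms and N7-C2 forms. No bond breaks outright. C8-N1 and N3-C2 are drawn as triple bonds on the left, and on the right both stand inside the new ring. The product carries a five-membered ring of three nitrogens and two carbons, with the dimethylamino group on one carbon and the chlorophenyl group on the other.

As drawn, from left to right, this step is a 1,3-dipolar cycloaddition of a nitrile imine to a cyano group.

Open for me here: how high is the saddle point, in which kind of energy, and above which starting point? One saddle point carries several correct numbers, and I want them all in one place.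

Convention for these notes: here the level is ωB97M-V/def2-TZVP//B3LYP-D3(BJ)/def2-SVP in the gas phase, energies are told in electronic energy and a barrier is measured from the separated molecules, save where something else is named. Bare electronic energy comes first, with a barrier of 6.7 kcal/mol above the separated molecules, in electronic energy at ωB97M-V/def2-TZVP//B3LYP-D3(BJ)/def2-SVP in the gas phase.

Next rung: zero-point energy, which brings a barrier of 6.9 kcal/mol above the separated molecules, in electronic energy with zero-point energy at ωB97M-V/def2-TZVP//B3LYP-D3(BJ)/def2-SVP in the gas phase. Going from electronic energy to electronic energy with zero-point energy at B3LYP-D3(BJ)/def2-SVP in the gas phase moves the barrier, counted from the separated molecules, by 0.2 kcal/mol: the two values count as about the same.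

Enthalpy is the rung after that. The enthalpy of activation is the heat content of the saddle point minus that of the starting point, which takes the electronic energy and puts in the zero-point and thermal terms. This step has a barrier of 6.9 kcal/mol above the separated molecules, in enthalpy at ωB97M-V/def2-TZVP//B3LYP-D3(BJ)/def2-SVP in the gas phase.

The plain harmonic treatment gives a barrier of 18.6 kcal/mol above the separated molecules, in free energy (harmonic, 1 atm) at ωB97M-V/def2-TZVP//B3LYP-D3(BJ)/def2-SVP in the gas phase. Going from electronic energy to free energy (harmonic, 1 atm) at B3LYP-D3(BJ)/def2-SVP in the gas phase raises the barrier, counted from the separated molecules, by 11.9 kcal/mol. Treating the low modes after Grimme gives a barrier of 20.0 kcal/mol above the separated molecules, in free energy (low modes after Grimme, 1 atm) at ωB97M-V/def2-TZVP//B3LYP-D3(BJ)/def2-SVP in the gas phase.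

The standard state is the last knob. The harmonic route then gives a barrier of 16.7 kcal/mol above the separated molecules, in free energy (harmonic, 1 M) at ωB97M-V/def2-TZVP//B3LYP-D3(BJ)/def2-SVP in the gas phase. The Grimme route gives a barrier of 18.1 kcal/mol above the separated molecules, in free energy (low modes after Grimme, 1 M) at ωB97M-V/def2-TZVP//B3LYP-D3(BJ)/def2-SVP in the gas phase.

All of that counts from the separated molecules. The two partners also form a complex at the reactant end of the path, and that minimum is a zero of its own. Counted from there, the calculation has a barrier of 12.8 kcal/mol above the complex of the two partners, in electronic energy at ωB97M-V/def2-TZVP//B3LYP-D3(BJ)/def2-SVP in the gas phase. The same zero in free energy carries a barrier of 13.7 kcal/mol above the complex of the two partners, in free energy (low modes after Grimme, 1 atm) at ωB97M-V/def2-TZVP//B3LYP-D3(BJ)/def2-SVP in the gas phase.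

How far apart do the two zeros lie? Counted from the complex of the two partners the barrier in electronic energy at B3LYP-D3(BJ)/def2-SVP in the gas phase is 9.9 kcal/mol higher than counted from the separated molecules. One caution: in a basis of this size each partner borrows the other's basis functions once the two are close, which lowers the complex and the transition state by a few kcal/mol against the separated molecules (basis-set superposition).

Where does the step lead? The path has a -87.0 kcal/mol reaction energy between the minima at the two ends of the path, in electronic energy at ωB97M-V/def2-TZVP//B3LYP-D3(BJ)/def2-SVP in the gas phase. The path also shows a -79.3 kcal/mol reaction energy between the minima at the two ends of the path, in electronic energy at B3LYP-D3(BJ)/def2-SVP in the gas phase.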